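The bonds to be made and broken, by atom label, stand in the reaction `C/N=[C:7]1/CO[CH2:2][O:5]1>>C/N=[CH:7]/CO[CH:2]=[O:5]`: C7-H2 forms, while C2-H2 and C7-O5 break. This step is classed by the bonds that change in it: a carbon-hydrogen bond forms, a carbon-hydrogen bond breaks, a carbon-oxygen bond breaks and a carbon-oxygen single bond becomes a double bond; the other members are steps that start from one molecule, taken from two public data sets and computed anew, that share this pattern. The sorting looks at the changing bonds and at which of them share an atom, at nothing beyond in the molecule; the members hold up to 9 non-hydrogen atoms. The reactant is built on a five-membered ring of three carbon atoms and two oxygen atoms. Read from C7, the ring runs through O5, C2, the other ring oxygen and a methylene carbon, which is bonded to C7. C7 bears no hydrogen: it has its two ring bonds, and outside the ring a double bond joins it to a nitrogen that carries a methyl group. C2 is a ring carbon between the two oxygens, and H2 is one of its two hydrogens. At the saddle point the reacting atoms C7, H2, C2 and O5 form a ring of four atoms. C2-O5 rises to a double bond. The product is an open chain, a formate ester: C2 is now a formyl carbon bearing one hydrogen and the doubly bonded O5, and C7 is now an imine carbon bearing the former H2.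

The geometries come from B3LYP-D3(BJ)/def2-SVP; the barriers, electronic energies in the gas phase, count from the minimum at the reactant end of the path. This step's barrier is 76.9 kcal/mol at M06-2X/def2-TZVP and 75.7 kcal/mol at ωB97M-V/def2-TZVP: it moves by -1.2 kcal/mol. The class's own record, 64 steps computed alike: a median move of -2.3 kcal/mol, eight of ten from -2.9 kcal/mol to -1.5 kcal/mol: this step lies over the upper end of that span. For a next step computed alike expect the barrier at ωB97M-V/def2-TZVP within 0.8 kcal/mol of its barrier at M06-2X/def2-TZVP plus the class's median: in the class itself that held for eight of ten or more of the steps. With nothing added this step's barrier at M06-2X/def2-TZVP lies 1.2 kcal/mol from the one at ωB97M-V/def2-TZVP; the class's median brings it to 74.6 kcal/mol, which is 1.1 kcal/mol off: outside the allowance. This step belongs to the 64 steps counted.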